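`[CH:4]#[N+:7][NH-:8].C[C:1]#[C:2]c1cccc(F)c1`

We start with the ring of five atoms on the board: C4, N7 and N8 from one partner, C1 and C2 from the other. Here is the step as we draw it: `[CH:4]#[N+:7][NH-:8].C[C:1]#[C:2]c1cccc(F)c1>>C[c:1]1[nH:8][n:7][cH:4][c:2]1-c1cccc(F)c1`. The step drawn here, read from left to right, is a 1,3-dipolar cycloaddition of a nitrile imine to an alkyne. In `[CH:4]#[N+:7][NH-:8]`, C4 carries a hydrogen and is joined to N7 by a triple bond, N7 bears the formal positive charge, and N8 bears a hydrogen and the formal negative charge. In `C[C:1]#[C:2]c1cccc(F)c1`, a triple bond joins C1 and C2, C1 carries the methyl group, and C2 carries the fluorinated phenyl ring. Two bonds form, C4-C2 and N8-C1, and none breaks. Closing both gives `C[c:1]1[nH:8][n:7][cH:4][c:2]1-c1cccc(F)c1`, with the hydrogens still on C4 and N8, the methyl group on C1 and the phenyl ring on C2. The links C4-N7, N7-N8 and C2-C1 all stay in the new ring, and the formal charges on N7 and N8 are gone from the drawing. Neither the methyl group nor the phenyl ring enters the ring; both stay outside it as substituents.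

We want energies and bond orders next, and each needs its convention. For the energies, unless something else is named, barriers are counted from the complex of the two partners and given in electronic energy, in the gas phase, at B3LYP-D3(BJ)/def2-SVP. For the bonds, bond orders are Wiberg bond orders in the IAO basis and charges are IAO charges.

Now we walk the path from the reactant end. Where does the transition state lie? The transition state is reached at 22% of the stretch of the path in which the bonds change. At that point we look at the atoms C4 and C2, and at N8 and C1. 22% into the stretch of the path in which the bonds change, the electronic energy at B3LYP-D3(BJ)/def2-SVP in the gas phase stands at 14.6 kcal/mol above the complex of the two partners; C4-C2 is 2.31 Å long (bond order 0.23), N8-C1 is 2.42 Å long (0.19). How high is the climb? The calculation gives a barrier of 14.6 kcal/mol above the complex of the two partners, in electronic energy at B3LYP-D3(BJ)/def2-SVP in the gas phase. Beside it stands a barrier of 15.4 kcal/mol above the complex of the two partners, in electronic energy at ωB97M-V/def2-TZVP//B3LYP-D3(BJ)/def2-SVP in the gas phase. How far have the two forming bonds come at the transition state? The two forming bonds have made 16% of their change in bond order at the transition state, on average: by that measure (under 40% early, over 60% late) it is early; where it lies on the way, in per cent of the stretch, is another measure. The path runs in one stage.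

We go on along the path and look again at C4-C2 and N8-C1. 75% into the stretch of the path in which the bonds change, the electronic energy at B3LYP-D3(BJ)/def2-SVP in the gas phase stands at 42.0 kcal/mol below the complex of the two partners; C4-C2 is 1.61 Å long (bond order 1.02), N8-C1 is 1.83 Å long (0.88). At 75% of that stretch the path is not yet at its end: the energy there lies 58.7 kcal/mol above the minimum at the product end of the path. The calculation finds a reaction energy of -100.7 kcal/mol between the minima at the two ends of the path, in electronic energy at B3LYP-D3(BJ)/def2-SVP in the gas phase.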